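The question is which bonds change in the step `C/N=[CH:8]\[CH:9](C)[C:4](N)=[O:1]>>C/N=[CH:8]\[O:1]/[C:4](N)=[CH:9]/C`, how high its barrier is, and where this step stands in its class.

The reacting atoms of the reactant lie in an open chain of three carbons with an oxygen at its end. C8 is the carbon of an imine: it carries one hydrogen and a double bond to a nitrogen that bears a methyl group. C9, its neighbour, carries one hydrogen and a methyl group. C4, the other neighbour of C9, is the carbonyl carbon of a primary amide: O1 is doubly bonded to it and an amino group sits on it. What is called its class here: steps of two public data sets, computed anew, whose bonds form, break and change in order between the same elements and in the same pattern as this one's.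

The reactant has no ring, and neither structure carries a formal charge. Reactant and product are isomers. C9 has four different groups on it in the reactant, with the imine on one side and the amide on the other. In this step the imine carbon C8 changes its partner: C8-C9 breaks and C8-O1 forms. In the same step C4-C9 rises to a double bond and C4-O1 drops to a single bond. At the saddle point the reacting atoms C8, C9, C4 and O1 form a ring of four atoms. No hydrogen changes its place, and the carbon-nitrogen double bond, the amino group and both methyl groups remain as drawn.

New in the product `C/N=[CH:8]\[O:1]/[C:4](N)=[CH:9]/C` is an oxygen bridge: O1 now joins C8 to C4. C8 bears O1, its hydrogen and the imine nitrogen, while C4 bears O1 and the amino group and is doubly bonded to C9, which keeps its hydrogen and methyl group.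

Both barriers are electronic energies in the gas phase, counted from the minimum at the reactant end of the path, on geometries from B3LYP-D3(BJ)/def2-SVP. From B3LYP/def2-SVP to B3LYP-D3(BJ)/def2-SVP this step's barrier goes from 60.5 kcal/mol to 61.3 kcal/mol: by +0.8 kcal/mol. The 241 steps of its class computed alike show +0.3 kcal/mol in the median for that change, eight of ten between -0.4 kcal/mol and +0.7 kcal/mol: this step lies over the upper end of that span. Between B3LYP/def2-SVP and B3LYP-D3(BJ)/def2-SVP the class's median move is small, +0.3 kcal/mol: on a next step of this class computed alike it is the allowance that counts: 0.7 kcal/mol around the barrier at B3LYP/def2-SVP with the median added, as in eight of ten or more of these steps. For this step too the sum came within the allowance: 60.8 kcal/mol, 0.5 kcal/mol from its barrier at B3LYP-D3(BJ)/def2-SVP; the allowance is the longer of the span's two sides, so a step beyond the span's nearer end can still lie within the allowance; without the median added the miss is 0.8 kcal/mol; this step is one of the 241 steps counted.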